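What happens along the path of this rearrangement, and how high is the barrier?

Let us begin with the drawing: `C[S:4][O:1][C:7]1([C:3]#[C:9]c2cccnc2)CCC1>>C[S@@:4](=[O:1])[C:9](c1cccnc1)=[C:3]=[C:7]1CCC1`. On the left, S4 carries a methyl group and is bonded to O1. O1 sits on C7, a carbon of a four-membered ring. C7 also carries the alkyne carbon C3, and C3 is triple-bonded to C9. C9 carries a pyridine ring. On the right, S4 is bonded to C9, and O1 is double-bonded to S4. C7 stays in its four-membered ring, and C3 now stands between two double bonds, one to C7 and one to C9. As drawn, C9-S4 forms, C7-O1 breaks, C3-C7 rises to a double bond and O1-S4 gains double-bond character.

As drawn, from left to right, this step is a [2,3]-sigmatropic rearrangement of a propargylic sulfenate to an allenyl sulfoxide.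

From these structures one would expect a single cyclic flow of electrons, with no intermediate along the way. The forecaster reasoned that one transition state would link the two ends directly. It reasoned that the new sulfur-oxygen double bond should make the step exothermic, and that the transition state should therefore lie early. The forecaster expected polar cleavage at the tertiary propargylic carbon C7 to run ahead of the formation of C9-S4. The forecaster argued that the alkyne would have to bend for C9-S4 to form. The forecaster judged that the substitution at C7, the pyridine ring on C9 and the intrinsic ease of the shift would keep the barrier down.

Now to the calculation, beginning with its conventions: energies are given in electronic energy at B3LYP-D3(BJ)/def2-SVP in the gas phase and a barrier is counted from the minimum at the reactant end of the path, unless something else is named. Likewise, the bond orders are of Wiberg's kind, in the IAO basis.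

Take the shape of the path. The blind forecast that the path would run in one stage holds: the path runs in one stage.

Look at C9-S4 and C7-O1 in the middle of the climb. 50% of the way along the stretch of the path in which the bonds change, the electronic energy at B3LYP-D3(BJ)/def2-SVP in the gas phase lies 21.7 kcal/mol above the minimum at the reactant end of the path; C9-S4 measures 2.30 Å (bond order 0.38), C7-O1 measures 1.84 Å (0.50).

Where does the transition state lie? The transition state is reached at 53% of the stretch of the path in which the bonds change. The blind forecast that the transition state would be early does not hold: at the transition state the two forming and breaking bonds stand, on average, at 53% of their change in bond order; under 40% counts as early and over 60% as late, so it is central; the per cent of the stretch measures something else, the place on the way.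

And do the two bonds change together or one after the other? The blind forecast that C7-O1 would change before C9-S4 along the path does not hold: along the path C9-S4 and C7-O1 change together. C9-S4 has made half of its change by 50% of the stretch of the path in which the bonds change; C7-O1 has made half of its change by 51% of that stretch.

How high is the top of the climb? The calculation gives a barrier of 23.0 kcal/mol at ωB97M-V/def2-TZVP//B3LYP-D3(BJ)/def2-SVP in the gas phase, in electronic energy, above the minimum at the reactant end of the path. Beside it stands a barrier of 21.8 kcal/mol at B3LYP-D3(BJ)/def2-SVP in the gas phase, in electronic energy, above the minimum at the reactant end of the path. The blind forecast of 17.0 kcal/mol for the barrier in electronic energy above the minimum at the reactant end of the path at B3LYP-D3(BJ)/def2-SVP in the gas phase proved 4.8 kcal/mol too low.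

Past the top, look at C9-S4 and C7-O1 once more. 98% of the way along the stretch of the path in which the bonds change, the electronic energy at B3LYP-D3(BJ)/def2-SVP in the gas phase lies 13.5 kcal/mol above the minimum at the reactant end of the path; C9-S4 measures 1.93 Å (bond order 0.72), C7-O1 measures 2.57 Å (0.07).

From the point at 98% of that stretch the energy has 3.4 kcal/mol yet to fall to the minimum at the product end of the path. The step ends with a reaction energy of 10.1 kcal/mol at B3LYP-D3(BJ)/def2-SVP in the gas phase, in electronic energy, between the minima at the two ends of the path. The blind forecast that the step would be exothermic does not hold at this level. A basis as small as def2-SVP describes oxidised sulfur poorly. On the same geometries the more reliable ωB97M-V/def2-TZVP gives this step a reaction energy of +3.0 kcal/mol. By experiment this kind of rearrangement runs downhill, even where a calculation makes it uphill: in solution, propargylic sulfenates as a rule turn wholly into the allenyl sulfoxides.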